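In the reaction as drawn, `CC(=O)Oc1cc(C)[c:6]([N:2]=[N+:4]=[N-:7])[n:5]c1>>CC(=O)Oc1cc(C)[c:6]2[n:5](c1)[n:7][n:4][n:2]2`, the azide group sits on C6, and the ring nitrogen N5 is its direct neighbour. On the other side of C6 stands a ring carbon that bears a methyl group, and the ester group sits further round the ring, on the carbon one removed from N5. The azide chain runs from N2, which is bonded to C6, through N4 to the terminal N7. The one bond drawn as new is N5-N7. The product carries a five-membered ring of four nitrogens and one carbon, fused to the six-membered ring. The reactant carries formal charges on N4 and N7, positive and negative, and the product is drawn free of them. As drawn, from left to right, this step is an azide-tetrazole ring closure.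

From these structures the forecaster reasoned that the azide would have to turn toward N5 and bend to align the lone pair of N5. The forecaster judged that the methyl and ester groups should roughly offset each other. The forecaster expected this bending and alignment to fix the height of the barrier. The forecaster expected the product to lie below the reactant, since the fused bicycle should gain stabilization and recover neutral valences. It reasoned that the new fused ring and the lost azide would give part of that back.

How high is the saddle point? Here the level is ωB97M-V/def2-TZVP//B3LYP-D3(BJ)/def2-SVP in the gas phase, energies are told in electronic energy and a barrier is measured from the reactant at its lowest located minimum, save where something else is named. The closure faces a barrier that comes to 19.7 kcal/mol above the reactant at its lowest located minimum, in electronic energy at ωB97M-V/def2-TZVP//B3LYP-D3(BJ)/def2-SVP in the gas phase. The blind forecast of 25.0 kcal/mol for the barrier in electronic energy above the reactant at its lowest located minimum at ωB97M-V/def2-TZVP//B3LYP-D3(BJ)/def2-SVP in the gas phase came out 5.3 kcal/mol too high.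

The bare electronic energy is one choice among several. Zero-point energy comes next, and the calculation then yields a barrier that comes to 19.1 kcal/mol above the reactant at its lowest located minimum, in electronic energy with zero-point energy at ωB97M-V/def2-TZVP//B3LYP-D3(BJ)/def2-SVP in the gas phase. The move to enthalpy brings a barrier that comes to 18.5 kcal/mol above the reactant at its lowest located minimum, in enthalpy at ωB97M-V/def2-TZVP//B3LYP-D3(BJ)/def2-SVP in the gas phase. The free energy of activation is the difference in Gibbs free energy between the saddle point and the reactant, the quantity that enters the rate of a step. For this quantity the calculation reports a barrier that comes to 20.1 kcal/mol above the reactant at its lowest located minimum, in free energy (harmonic, 1 atm) at ωB97M-V/def2-TZVP//B3LYP-D3(BJ)/def2-SVP in the gas phase. The treatment of the low modes after Grimme brings a barrier that comes to 19.8 kcal/mol above the reactant at its lowest located minimum, in free energy (low modes after Grimme, 1 atm) at ωB97M-V/def2-TZVP//B3LYP-D3(BJ)/def2-SVP in the gas phase. A change of standard state yields a barrier that comes to 20.1 kcal/mol above the reactant at its lowest located minimum, in free energy (harmonic, 1 M) at ωB97M-V/def2-TZVP//B3LYP-D3(BJ)/def2-SVP in the gas phase, and with the low modes after Grimme a barrier that comes to 19.8 kcal/mol above the reactant at its lowest located minimum, in free energy (low modes after Grimme, 1 M) at ωB97M-V/def2-TZVP//B3LYP-D3(BJ)/def2-SVP in the gas phase.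

All of these figures start from the reactant at its lowest located minimum. Counted from the minimum at the reactant end of the path, the electronic energy yields a barrier that comes to 19.7 kcal/mol above the minimum at the reactant end of the path, in electronic energy at ωB97M-V/def2-TZVP//B3LYP-D3(BJ)/def2-SVP in the gas phase.

The path ends at the product. The closure has a reaction energy that comes to -5.1 kcal/mol between the minima at the two ends of the path, in electronic energy at ωB97M-V/def2-TZVP//B3LYP-D3(BJ)/def2-SVP in the gas phase. The step also has a reaction energy that comes to 1.7 kcal/mol between the minima at the two ends of the path, in electronic energy at B3LYP-D3(BJ)/def2-SVP in the gas phase. The calculation shows a reaction energy that comes to -4.9 kcal/mol between the reactant and the product, each at its lowest located minimum, in electronic energy at ωB97M-V/def2-TZVP//B3LYP-D3(BJ)/def2-SVP in the gas phase. The blind forecast of -5.0 kcal/mol for the reaction energy in electronic energy between the reactant and the product, each at its lowest located minimum at ωB97M-V/def2-TZVP//B3LYP-D3(BJ)/def2-SVP in the gas phase came out 0.1 kcal/mol too low, which counts as a hit.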